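The forecaster thought first of a four-membered ring: it pictured the reacting atoms of `C[CH:7]=[CH2:1]` and `C[C:3](=O)[O:8]O` closing up on one another to give `C[C:3](=O)[CH:7](C)[CH2:1][O:8]O`. As drawn, C3-C7 forms, O8-C1 forms, C3-O8 breaks, and C7-C1 drops to a single bond.

How high would such a barrier be? The forecaster reasoned that the orbitals of the alkene and of the acyl-oxygen bond could not combine in a phase-matched way in a ring of this kind, so it expected a very high barrier. It thought that the carbonyl group on C3 would help somewhat, since a trigonal carbon could accept electron density as the new carbon-carbon bond is made. It judged that the peroxidic oxygen should leave the acyl carbon readily, so that the breaking bond would be weaker than an ordinary ester bond. The forecaster concluded that the orbital mismatch would outweigh both helps.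

Where would the transition state lie? The forecaster expected the product to be more stable than the reactants, so it reasoned that the transition state should not be late. With the barrier it expected, it guessed a central one.

How long would the two new bonds be there? The forecaster expected the carbon-carbon contact to be rather long. It expected the oxygen-carbon contact to be somewhat shorter, because it thought that oxygen forms shorter bonds and would be the more advanced partner at the terminal carbon.

The energies are electronic energies at B3LYP-D3/TZVP in the gas phase, each side as the set optimised it, each molecule on its own: the energies and the saddle point come from the RGD1 data set, which assigned the saddle point to this reaction with a trained classifier and reports no path followed from it at a DFT level. Ours are the bond orders (Wiberg, IAO basis) and the IAO charges, at B3LYP-D3(BJ)/def2-SVP on the set's geometries.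

What does the ring look like at the saddle point? The optimised structure has C3-C7 measuring 1.92 Å at the transition state. The forecast of 2.15 Å for C3-C7 is 0.23 Å longer than the calculated value.

The other new contact joins the peroxidic oxygen to the terminal carbon, and the calculation finds O8-C1 measuring 2.02 Å. On that distance, the forecast of 2.00 Å for O8-C1 is 0.02 Å shorter than the calculated value and counts as a hit. The breaking bond can be set beside it: C3-O8 at the transition state, 1.68 Å, is shorter than O8-C1, 2.02 Å.

How far has each bond come? In terms of bond order, C3-C7 has made 50% of its change in bond order at the transition state, and O8-C1 has made 34% of its change in bond order. For the breaking bond, C3-O8 has made 47% of its change in bond order. Between the two alkene carbons there is a C7-C1 bond order of 1.34. At the transition state, C3-C7 is further along than O8-C1. The forecaster's guess that O8-C1 would be the shorter and more advanced of the new bonds does not hold.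

What does that give for the ring as a whole? The three forming and breaking bonds have made 43% of their change in bond order on average at the transition state. As to the position of the saddle point, the blind forecast that the transition state would be central holds: the saddle point is central.

What of the energies? The two sides are separated by a -6.0 kcal/mol reaction energy. The way back has a reverse barrier above the product that comes to 55.9 kcal/mol. In the forward direction the computed result is a barrier above the separate reactants that comes to 49.9 kcal/mol. The blind forecast of 60.0 kcal/mol for the barrier lies 10.1 kcal/mol over the calculated value.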